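`c1c[c:7]([N:5]=[N+:1]=[N-:2])[n:6]cc1C1CC1`

One bond has to be made, N6-N2, and no bond has to be broken as drawn. The new bond joins the ring nitrogen N6 to the terminal azide nitrogen N2; in the same step C7-N5 gains double-bond character, and N1-N2, drawn as a double bond in the reactant, ends up as a bond of the new ring. The whole change is written `c1c[c:7]([N:5]=[N+:1]=[N-:2])[n:6]cc1C1CC1>>c1c[c:7]2[n:5][n:1][n:2][n:6]2cc1C1CC1`. The reactant, `[N-:2]=[N+:1]=[N:5][c:7]1ccc(C2CC2)c[n:6]1`, is a pyridine with two substituents. Its ring nitrogen is N6, and the adjacent ring carbon C7 carries the azide group, a chain of three nitrogens attached through N5. N1 stands in the middle of that chain with a formal positive charge, and N2 stands at its end with a formal negative charge. The second substituent is a cyclopropyl group, a three-membered carbon ring, and it is bonded to none of the reacting atoms. The ring carbon next to N6 on the other side from C7 carries a hydrogen, and its neighbour along the ring carries the cyclopropyl group. The two ring carbons between that position and C7 each carry a hydrogen. The product, `c1c[c:7]2[n:5][n:1][n:2][n:6]2cc1C1CC1`, is a fused bicycle with no formal charges as drawn. Its new ring has five members, four nitrogens and one carbon, and it is fused to a six-membered ring. Around the new ring the atoms run C7, N5, N1, N2, N6 and back to C7, and C7 and N6 belong to both rings. All three azide nitrogens are now ring atoms, and N6 is bonded to three atoms. The cyclopropyl group remains on its original carbon of the six-membered ring, one ring carbon away from N6.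

As drawn, this reaction is an azide-tetrazole ring closure; a card of that class is counted over 53 such reactions that we have computed ourselves, each with a path that joins its two ends; all of them start from a 2-azidopyridine with a group at position 5. The level is ωB97M-V/def2-TZVP//B3LYP-D3(BJ)/def2-SVP in the gas phase, the energies are electronic, and a barrier counts from the minimum at the reactant end of the path. The card's barriers have a median of 20.2 kcal/mol; eight of ten lie between 19.9 kcal/mol and 20.5 kcal/mol. The card's test on itself: each member is left out in turn and given the median of the others; the mean absolute error is 0.2 kcal/mol, and 100% of the estimates lie within two kcal/mol. Made without this reaction, the estimate is 20.2 kcal/mol. Computed for this reaction itself, the barrier is 20.2 kcal/mol. That lies inside the span of the card's middle eight tenths. The estimate came out exactly right, to the tenth; the card's mean error is 0.2 kcal/mol. At the saddle point, N6-N2: between 1.97 Å and 1.98 Å in eight of ten of the card's reactions, 1.98 Å by the card's estimate, 1.98 Å in the calculation. As judged by how far its bonds have changed, the saddle point is early.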